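`FC(F)(F)[C:1]([CH:3]=[C:9]=[O:4])=[O:5].[CH:8]#[CH:7]`

The bonds to make and to break lie among six labelled atoms, O5, C1, C3, C9, C7 and C8, and they read straight off the reaction as drawn: `FC(F)(F)[C:1]([CH:3]=[C:9]=[O:4])=[O:5].[CH:8]#[CH:7]>>FC(F)(F)[c:1]1[cH:3][c:9](=[O:4])[cH:7][cH:8][o:5]1`. As drawn, from left to right, this step is a [4+2] cycloaddition of an alpha-oxoketene with an alkyne to a 4H-pyran-4-one.

On the left stands the alpha-oxoketene `[O:4]=[C:9]=[CH:3][C:1](=[O:5])C(F)(F)F`. Its reacting atoms make a chain of four: O5, C1, C3, C9. O5 is the ketone oxygen, double-bonded to C1. C1 carries the trifluoromethyl group, so that group stands directly on the carbon bonded to O5. C3 carries one hydrogen and is double-bonded to C9. C9 is the central ketene carbon: it bears no hydrogen, and it is double-bonded to C3 on one side and to O4 on the other. The second molecule is acetylene, `[CH:8]#[CH:7]`, with C8 and C7 joined by a triple bond. Each of these two carbons carries one hydrogen and no other group.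

Now to the bookkeeping, with the labelled product in view: `FC(F)(F)[c:1]1[cH:3][c:9](=[O:4])[cH:7][cH:8][o:5]1`. Two bonds form, O5-C8 and C9-C7, and no bond breaks outright. The ketone oxygen of the ketene takes one alkyne carbon, and the ketene's central carbon takes the other. The remaining changes happen between atoms that stay connected. O5-C1 drops to a single bond. C1-C3 rises to a double bond. C3-C9 drops to a single bond. C8-C7 goes from a triple bond to a double bond.

Walk round the drawn product from O5 through C1, C3, C9, C7 and C8 and back to O5, and that makes a ring of six atoms. O4 stays on C9 as the carbonyl oxygen outside the ring. The trifluoromethyl group stays on C1, which now stands next to the ring oxygen O5. C3 keeps its hydrogen, C7 and C8 keep theirs, and no hydrogen changes its carbon. Of the four atoms that take part in the two new bonds, O5 and C9 come from the ketene, and C8 and C7 come from the alkyne. C9 has O4 on it and C3 beside it; O5 has C1 beside it, with the trifluoromethyl group on that carbon.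

Energies are electronic, at B3LYP-D3(BJ)/def2-SVP in the gas phase, counted from the complex of the two partners; how far a bond has come means the share made of its change in Wiberg bond order between the path's two ends. The step has a barrier of 17.8 kcal/mol and a reaction energy of -59.5 kcal/mol. The saddle point has O5-C8 at 2.20 Å (bond order 0.18) and C9-C7 at 2.07 Å (bond order 0.34). The 244 steps of its class, computed alike, have a median of 24% for how far the two forming bonds have come at the saddle point, and eight of ten lie between 15% and 27%; here it is 24% on the mean: this step lies inside that span. Halved at the median of their reaction energies, -58.4 kcal/mol, these steps show a median of 23% at the saddle points of the more downhill half and of 25% in the other half: in this class the bonds have come less far at the saddle points of the more downhill steps; this step is of the more downhill half. Three classes, computed alike and ordered by their median reaction energies, each with that median and, behind it, the median of how far the bonds have come at its saddle points: this step's own class, 244 steps: -58.4 kcal/mol, 24%; 54 steps of the kind a transfer of two hydrogens from an amine borane to an imine: -19.8 kcal/mol, 38%; 51 steps of the kind a ring opening of an aziridine to an azomethine ylide: -1.2 kcal/mol, 58%. Over the steps of this step's class the bond in O5-C8's place is the further along at the saddle point in 0 of every 100, the one in C9-C7's place in 67; in 33 the two are level or no call can be made; in this step C9-C7 is the further along. In this step's class the bonds have come within 9 points of the class's median in eight of ten or more of the steps: so much to allow for on a next step of the class; less far the more downhill that next step is. At the more reliable ωB97M-V/def2-TZVP the median reaction energy for the ring opening of an aziridine to an azomethine ylide would be about +7 kcal/mol in place of -1.2 kcal/mol, so over half of the steps counted for it are uphill, not downhill.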